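A: How high is the barrier for this step?

B: Take the drawing first. `[Au+:4]<-1(<-[CH:5]#[C:1]1CN[C:3]([C@H]1CC[C@H](C1)c1ccc(c(c1)OC1CCCC1)OC)=[O:6])<-[C:2]1N(c2c(C)cc(C)cc2C)CCN1c1c(C)cc(C)cc1C>>[Au:4](/[CH:5]=[C:1]1/[O:6][C:3]([C@H]2CC[C@@H](c3ccc(c(c3)OC3CCCC3)OC)C2)=[NH+]C1)<-[C:2]1N(c2c(cc(C)cc2C)C)CCN1c1c(cc(cc1C)C)C`

B: The origin of both energies and geometries is a neural network potential, OrbMol v2.

A: What sits on the metal?

B: At the start Au4 holds a dimesityl imidazolidinylidene carbene. The alkyne holds Au4 side-on through C5 and C1, and C5 carries a hydrogen. The complex holds a single positive charge overall, and the counterion was left out.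

A: And the chain behind the alkyne?

B: C1 leads through a methylene to a nitrogen bearing a hydrogen, and on to C3. That carbon carries O6 and a cyclopentane ring, and the ring bears an aryl group with methoxy and cyclopentyloxy substituents.

A: What happens to these atoms?

B: The step is the closure of a five-membered ring by an amide oxygen on a gold-bound alkyne. As drawn, C1-O6 forms while Au4-C1 breaks. In the end drawing the ring holds O6, C3, a protonated nitrogen, a methylene and C1, and C5 carries gold and a hydrogen.

A: How far along is the new bond at the top of the path?

B: At the transition state C1-O6 is 2.11 Å, in the product form 1.46 Å.

A: And how far has gold let go of C1?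

B: At the saddle point Au4-C1 comes to 2.58 Å; it is 2.28 Å in the reactant form and 2.93 Å in the product form. At the saddle point Au4-C5 measures 2.11 Å; it is 2.21 Å in the reactant form and 2.04 Å in the product form.

A: Does the alkyne unit change along the way?

B: C5-C1 goes from 1.22 Å in the reactant form to 1.24 Å at the saddle and to 1.31 Å in the product form. At the saddle point the angle Au4-C5-C1 comes to 97°; it is 77° in the reactant form and 120° in the product form.

A: What about the carbonyl that lends O6?

B: At the transition state O6-C3 stands at 1.23 Å; it is 1.22 Å in the reactant form and 1.29 Å in the product form.

A: Does the carbene stay opposite C5 on gold?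

B: At the transition state the angle C2-Au4-C5 is 174°, in the product form 175°.

A: Now the energies.

B: OrbMol v2 imitates ωB97M-V/def2-TZVPD; a small network taught at this level on similar steps corrected its electronic energies.

A: Where is the zero?

B: Energies are gas-phase electronic energy, measured from the starting minimum, if nothing else is said. This step has a 5.0 kcal/mol barrier in electronic energy. The barrier belongs to a single starting conformer.

A: And in free energy?

B: The answer is a free energy barrier of 5.0 kcal/mol at 298 K and one atmosphere (Grimme's treatment of low modes). The correction enters the electronic energy only, and the thermal terms are the potential's own.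

A: Where does the step end?

B: Counted from the start, the final form is 11.4 kcal/mol lower in electronic energy. In free energy at 298 K the end lies at -10.6 kcal/mol against the start. The product form then faces 16.4 kcal/mol in electronic energy for the reverse step.

A: And the steps around this one?

B: The other steps of the cycle were left out.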